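Student: Which bonds change when this alcohol meets this imine, and what does the barrier of the step come to in two kinds of calculation?

Tutor: Take the drawing and read off the groups at the reacting atoms: `[H]/[N:3]=[CH:8]/N=C.C#[C:7][CH:4](C)[OH:1]>>C[CH:4]=[O:1].C#[C:7][CH:8](N=C)[NH2:3]`. Its class: steps of two public data sets, computed anew, in which bonds between the same elements form, break and change their order in the same pattern.

Look at the alcohol. C4 is a secondary carbinol carbon: it carries the hydroxyl group, made up of O1 and its hydrogen H1, along with a methyl group, one hydrogen and an ethynyl group attached through C7. The other carbon of that ethynyl group is a terminal alkyne end.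

The second molecule is an open chain of two imine units. N3 bears one hydrogen and is double-bonded to C8. C8 bears one hydrogen and stands between two nitrogens, N3 and a second nitrogen, and that second nitrogen is double-bonded to a methylene end.

Now the changes, one atom at a time. O1-H1 breaks and H1-N3 forms, so H1 passes from oxygen to nitrogen. C4-C7 breaks and C7-C8 forms, so the ethynyl group passes from C4 to C8. C4-O1 rises to a double bond, and C8-N3 drops to a single bond. At the saddle point the reacting atoms form a ring of six atoms, which runs O1, H1, N3, C8, C7, C4 and back to O1.

The step gives two molecules. One is acetaldehyde, with C4 as its carbonyl carbon. The other is an amine in which C8 now bears the ethynyl group, the amino group of N3 and the imine nitrogen, which keeps its double bond to the methylene end.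

Electronic energies in the gas phase, barriers from the separated molecules; both levels on geometries from B3LYP-D3(BJ)/def2-SVP. This step's barrier is 39.9 kcal/mol at B3LYP/def2-SVP and 32.1 kcal/mol at B3LYP-D3(BJ)/def2-SVP: it moves by -7.8 kcal/mol. Of its class 130 steps are computed alike: for them that move has a median of -6.7 kcal/mol, and eight of ten lie between -8.1 kcal/mol and -5.5 kcal/mol: this step lies inside that span. In eight of ten or more of these steps the class's median, added to the barrier at B3LYP/def2-SVP, gave the barrier at B3LYP-D3(BJ)/def2-SVP to within 1.4 kcal/mol: on a next step of the class computed alike allow for that much. This step's own sum, 33.2 kcal/mol, misses its barrier at B3LYP-D3(BJ)/def2-SVP by 1.1 kcal/mol: within the allowance; with nothing added the two barriers lie 7.8 kcal/mol apart; this step is one of the 130 steps counted.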